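In `C[O:3][C:8](=[O:9])[C:7]#[N:6]` the carbon C8 carries three neighbours: the methoxy oxygen O3, the doubly bonded oxygen O9 and the cyano carbon C7, which is triply bonded to the nitrogen N6. All reacting atoms but O3 lie along one short chain, O9 to C8 to C7 to N6.

What must happen to reach `C[O+:3]=[C-:8][O:9][N+:6]#[C-:7]`? The cyano group leaves C8 and returns to the molecule through its other end. C8-C7 breaks, and O9-N6 forms. As drawn, O3-C8 rises to a double bond and C8-O9 drops to a single bond. The product is drawn with formal charges on four atoms: positive on O3 and N6, negative on C8 and C7. C8 keeps only two neighbours, O3 and O9, and C7 ends up as a terminal carbon bound to N6 alone.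

What shape does the saddle point take? The atoms O9, C8, C7 and N6 close a ring of four atoms there, so the cyano group swings round while C8 still sits between it and O9.

How high is the climb to that ring, and how much does the number depend on the level that is asked? A convention comes before any energy: unless something else is named, an energy here is an electronic energy at B3LYP-D3(BJ)/def2-SVP in the gas phase, and a barrier is counted from the minimum at the reactant end of the path. The geometries of the saddle point and of the minima on both sides come from that level, and every other level only re-evaluates the energy on them.

For the step as optimised, the calculation gives a 139.4 kcal/mol barrier in electronic energy above the minimum at the reactant end of the path at B3LYP-D3(BJ)/def2-SVP in the gas phase. Where does the path end? The calculation gives a reaction energy of 119.8 kcal/mol in electronic energy between the minima at the two ends of the path at B3LYP-D3(BJ)/def2-SVP in the gas phase.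

What does the next level say? There the calculation gives a 137.2 kcal/mol barrier in electronic energy above the minimum at the reactant end of the path at M06-2X/def2-TZVP//B3LYP-D3(BJ)/def2-SVP in the gas phase, alongside a reaction energy of 116.1 kcal/mol in electronic energy between the minima at the two ends of the path at M06-2X/def2-TZVP//B3LYP-D3(BJ)/def2-SVP in the gas phase. Against the starting level, going from B3LYP-D3(BJ)/def2-SVP to M06-2X/def2-TZVP//B3LYP-D3(BJ)/def2-SVP, in electronic energy in the gas phase, lowers the barrier, counted from the minimum at the reactant end of the path, by 2.2 kcal/mol.

And the remaining level? It yields a 133.5 kcal/mol barrier in electronic energy above the minimum at the reactant end of the path at ωB97M-V/def2-TZVP//B3LYP-D3(BJ)/def2-SVP in the gas phase, and the calculation gives a reaction energy of 117.1 kcal/mol in electronic energy between the minima at the two ends of the path at ωB97M-V/def2-TZVP//B3LYP-D3(BJ)/def2-SVP in the gas phase. As for the shift, going from B3LYP-D3(BJ)/def2-SVP to ωB97M-V/def2-TZVP//B3LYP-D3(BJ)/def2-SVP, in electronic energy in the gas phase, lowers the barrier, counted from the minimum at the reactant end of the path, by 5.9 kcal/mol.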